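Look at the bonds to be made and broken in `[H]/[N:8]=[N+:5](/C(N)=[C-:1]/C)[CH2:6]C>>[H]/[N:8]=[N:5]/C(N)=[C:1](/C)[CH2:6]C`: C6-C1 forms and C6-N5 breaks.

The steps classed with this one are steps that start from one molecule, taken from a public data set and computed anew; they share one pattern of bonds with it: a carbon-carbon bond forms and a carbon-nitrogen bond breaks.

The sorting looks at the changing bonds and at which of them share an atom, at nothing beyond in the molecule; the members hold up to 10 non-hydrogen atoms.

What is this reactant? It is one neutral molecule that carries two opposite formal charges, plus on N5 and minus on C1. Start your reading at N5. It has three neighbours: N8, joined to it by a double bond; C6, the methylene end of an ethyl group; and a carbon that bears an amino group. That carbon is doubly bonded to C1. And C1 itself? Beside that double bond it holds a methyl group and no hydrogen. N8 bears one hydrogen. How far apart are the two atoms that share C6 in this step? Count along the chain from N5 to C1 and you meet one atom between them, the carbon with the amino group. What is new in the product? Both formal charges are gone; through the new C6-C1 bond, C1 bears an ethyl group beside its methyl group, and N5 bears N8 and the carbon with the amino group.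

B3LYP-D3(BJ)/def2-SVP, gas phase, for energies, geometries and harmonic frequencies alike; in this class one molecule passes through the saddle point, and both barriers count from the minimum at the reactant end of the path.

A barrier with zero-point energy is the electronic barrier plus the change in the energy that vibrations retain at absolute zero.

This step's barrier goes from 36.7 kcal/mol in electronic energy to 34.3 kcal/mol with zero-point energy: by -2.4 kcal/mol.

Four in five of 135 counted steps of the class show a correction from -2.8 kcal/mol to -1.0 kcal/mol, median -1.7 kcal/mol; this step's correction lies inside that range.

A margin of 1.1 kcal/mol around the electronic barrier less 1.7 kcal/mol took in at least four in five of these steps: keep it for a further step.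

What the median correction gives here, 35.0 kcal/mol, misses the computed 34.3 kcal/mol by 0.7 kcal/mol: inside the margin.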